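`Fc1cccc([N:9]=[N+:3]=[N-:6])c1.CO/[CH:4]=[CH:1]/[N+](=O)[O-]`

A methoxy group sits on C4 and a nitro group on C1, the two carbons of the double bond C4-C1, and each of these carbons also carries one hydrogen. The partner is an azide: the nitrogen chain N9, N3, N6 is attached through N9 to a phenyl ring that bears a fluorine meta to that nitrogen, N3 in the middle has N9 and N6 as its two neighbours, and N6 at the other end carries no substituent. The step as drawn reads `Fc1cccc([N:9]=[N+:3]=[N-:6])c1.CO/[CH:4]=[CH:1]/[N+](=O)[O-]>>CO[C@@H:4]1[N:9](c2cccc(F)c2)[N:3]=[N:6][C@H:1]1[N+](=O)[O-]`. As drawn, from left to right, this step is a 1,3-dipolar cycloaddition of an azide to an alkene.

Two bonds form. N9-C4 forms between the nitrogen that bears the ring and the carbon that bears the methoxy group, and N6-C1 forms between the unsubstituted end of the chain and the carbon that bears the nitro group. The double bond C4-C1 drops to a single bond, and so does the double bond N9-N3. The drawn product `CO[C@H]1[C@H]([N+](=O)[O-])N=NN1c1cccc(F)c1` is a five-membered ring of three nitrogens and two carbons. The methoxy group and the nitro group stand on its two neighbouring carbons, and the fluorophenyl ring stands on a ring nitrogen.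

Here the level is B3LYP-D3(BJ)/def2-SVP in the gas phase, energies are told in electronic energy and a barrier is measured from the complex of the two partners, save where something else is named. The bond orders are of Wiberg's kind, in the IAO basis and the charges are IAO charges.

Along the path, the pairs of atoms to watch are N9 with C4 and N6 with C1. The point at 26% of the stretch of the path in which the bonds change has an electronic energy at B3LYP-D3(BJ)/def2-SVP in the gas phase of 19.3 kcal/mol above the complex of the two partners, with 2.25 Å for N9-C4 (bond order 0.17), 2.36 Å for N6-C1 (0.15). Where does the transition state lie? The transition state lies at 46% of the stretch of the path in which the bonds change. How high is the barrier there? The calculation gives a barrier of 22.4 kcal/mol at B3LYP-D3(BJ)/def2-SVP in the gas phase, in electronic energy, above the complex of the two partners. Next to it stands a barrier of 25.9 kcal/mol at ωB97M-V/def2-TZVP//B3LYP-D3(BJ)/def2-SVP in the gas phase, in electronic energy, above the complex of the two partners. How far have the two forming bonds come at that point? Early or late is judged here by the bond orders: on average the two forming bonds have come 37% of their way at the transition state (early under 40%, late over 60%), which makes it early; the place on the way, in per cent of the stretch, is a second measure. The path runs in one stage.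

Beyond the transition state, the same atoms N9, C4, N6 and C1 are the ones to read again. The point at 74% of the stretch of the path in which the bonds change has an electronic energy at B3LYP-D3(BJ)/def2-SVP in the gas phase of 12.2 kcal/mol above the complex of the two partners, with 1.82 Å for N9-C4 (bond order 0.65), 1.78 Å for N6-C1 (0.76). At 74% of that stretch the path is not yet at its end: the energy there lies 25.4 kcal/mol above the minimum at the product end of the path. For the step as drawn, the calculation finds a -13.2 kcal/mol reaction energy at B3LYP-D3(BJ)/def2-SVP in the gas phase, in electronic energy, between the minima at the two ends of the path.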